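The 4-hydroxyphenyl member: `Oc1ccc([C@H:4]2[CH:3]=[CH:9][CH2:8]2)cc1>>Oc1ccc(/[CH:4]=[CH:3]/[CH:9]=[CH2:8])cc1`. The benzyl member: `c1ccc(C[C@H:4]2[CH:3]=[CH:9][CH2:8]2)cc1>>c1ccc(C/[CH:4]=[CH:3]/[CH:9]=[CH2:8])cc1`.

Each of the two reactions drawn here, read from left to right, is an electrocyclic ring opening of a cyclobutene.

Both reactions share the same ring and the same changes in its bonds. Each reactant is a cyclobutene, a ring of four carbon atoms holding one double bond, and each carries one substituent. The ring runs C4, C3, C9, C8: C3 and C9 are the alkene carbons, C8 is a methylene carbon, and C4 is the stereocentre bearing a hydrogen and the substituent. One bond breaks, C4-C8, and no bond forms between atoms that were apart. C3-C9 drops to a single bond, C4-C3 rises to a double bond and C9-C8 rises to a double bond.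

The one group that is changed is the substituent on C4, an atom that loses a bond in the opening. In the 4-hydroxyphenyl member, a benzene ring is joined directly to C4 through one ring carbon, and a hydroxyl group stands on the ring carbon opposite that one. In the benzyl member, a methylene carbon stands between C4 and an unsubstituted phenyl ring. Each product is an open-chain diene, running C4, C3, C9, C8, with the substituent still on C4 and a methylene end at C8.

One set of geometries, from the gas phase, serves both media; gaps of 1.0 kcal/mol or less are left uncalled; either member's barrier starts from the reactant at its lowest located minimum; electronic energy and the level B3LYP-D3(BJ)/def2-SVP apply to every barrier here. In the gas phase the calculation gives 26.5 kcal/mol for the 4-hydroxyphenyl member and 33.4 kcal/mol for the benzyl member; between the two lies a gap of 6.9 kcal/mol, the 4-hydroxyphenyl member being the lower. The 4-hydroxyphenyl member comes to a barrier of 26.4 kcal/mol in a conductor-like polarizable continuum model of toluene, the benzyl member to one of 33.2 kcal/mol: the two lie 6.8 kcal/mol apart, and the 4-hydroxyphenyl member has the lower barrier. The barriers move by -0.1 kcal/mol for the 4-hydroxyphenyl member and by -0.2 kcal/mol for the benzyl member between the gas phase and the conductor-like model of toluene; the gap between the two, counted as the benzyl member's barrier less the 4-hydroxyphenyl member's, changes from +6.9 kcal/mol to +6.8 kcal/mol, by 0.1 kcal/mol. Across 177 counted pairs of 120 reactions in this class, barriers move by 0.1 kcal/mol in the median, gaps by 0.1 kcal/mol, each taken without its sign; in eight of ten pairs the gap moves by 0.2 kcal/mol at most; where the gap is called in the gas phase, in 110 pairs, the order holds in the conductor-like model of toluene in 108, turns in none and is too close to call in 2; this pair is one of those counted. For a further pair of this class, take the gap in the gas phase as the estimate of the gap in the conductor-like model of toluene, usually to within 0.2 kcal/mol; a single barrier moves no further here than a gap: 0.1 kcal/mol in the median against 0.1 kcal/mol; the 0.2 kcal/mol comes from the spread of the gaps' moves and says nothing of the error of the continuum model. For this pair the gap's move is 0.1 kcal/mol: within the 0.2 kcal/mol that covers eight cases of ten; and the order stands: the lower barrier is the 4-hydroxyphenyl member's in the gas phase and in the conductor-like model of toluene.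

How often such an estimate holds was counted on some computed cases of the class; for further cases it may hold less often.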